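I start with the drawings. For the nitro member the reaction is `c1ccc([N+:9](=[CH2:6])[O-:2])cc1.C[C:7]([N+](=O)[O-])=[CH2:1]>>C[C@@:7]1([N+](=O)[O-])[O:2][N:9](c2ccccc2)[CH2:6][CH2:1]1`. The dipole is `c1ccc([N+:9](=[CH2:6])[O-:2])cc1`, with a phenyl group on N9. The alkene partner is `C[C:7]([N+](=O)[O-])=[CH2:1]`. C1 is a bare methylene end, and C7 carries a methyl group and the nitro group. The formyl member keeps this dipole and changes one thing: its alkene is `C[C:7](C=O)=[CH2:1]`. The group that varies stands on C7, an atom that gains a bond in this reaction. Two bonds form: C6-C1 and O2-C7. In both members C6-N9 and C1-C7 each drop to a single bond. The atoms O2, N9, C6, C1 and C7 end up in a ring of five atoms.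

Now I write down what is open. What does the swap on C7 do to the barrier? Which new bond has come further at each transition state? What sits on C7 there? Where does each member end?

I take the barrier now, and I fix the convention for it: here the level is ωB97M-V/def2-TZVP//B3LYP-D3(BJ)/def2-SVP in the gas phase, energies are told in electronic energy and a barrier is measured from the separated molecules, save where something else is named. Going from the formyl member to the nitro member lowers the barrier in electronic energy above the separated molecules at ωB97M-V/def2-TZVP//B3LYP-D3(BJ)/def2-SVP in the gas phase by 2.0 kcal/mol, from 6.0 kcal/mol to 4.0 kcal/mol.

Next, the two transition states. The nitro member's is endo, with the reacting atoms in a ring of five atoms. The formyl member's is endo and s-cis.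

I turn to the bonds. The bond orders are of Wiberg's kind, in the IAO basis and the charges are IAO charges, at B3LYP-D3(BJ)/def2-SVP. The group stands on C7, and O2-C7 is the new bond at that atom. I ask about that bond, and I set it against C6-C1. At the transition state of the nitro member, O2-C7 is less advanced than C6-C1. At the transition state of the formyl member, C6-C1 is further along than O2-C7. Where on the path do these saddle points stand? The transition state is early in both members.

Now I set the members side by side: the two members are about the same in the share of its change in bond order that C6-C1 has made, the share of its change in bond order that O2-C7 has made, the charge on C6, the charge on O2 and the charge on C1, all at the transition state. I go on to C7, the atom that carries the group. The charge on C7 at the transition state of the nitro member, 0.09 e, is more positive than that at the transition state of the formyl member, 0.00 e.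

Then the end of the step, with both products relaxed. The reaction energy in electronic energy between the separate, relaxed molecules of the two sides at ωB97M-V/def2-TZVP//B3LYP-D3(BJ)/def2-SVP in the gas phase for the formyl member, -36.2 kcal/mol, is higher than that for the nitro member, -42.6 kcal/mol.

Last, I take the barriers again from the geometry's own calculation: the barrier in electronic energy above the separated molecules at B3LYP-D3(BJ)/def2-SVP in the gas phase for the formyl member, -1.7 kcal/mol, is higher than that for the nitro member, -3.6 kcal/mol.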